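Which bonds does the step `C[N+:5]([B-:6](F)(F)[CH2:2][C:1](c1cc(F)cc(F)c1)=[CH2:7])=[CH2:4]>>C[N:5]([B:6](F)F)[CH2:4][CH2:7][C:1](c1cc(F)cc(F)c1)=[CH2:2]` change, between which atoms, and what stands on each side of it?

The ring of atoms in which the bonds change has six members: C1, C2, B6, N5, C4 and C7, in that sequence around it. The step drawn here, read from left to right, is a transfer of the allyl group from boron to the imine carbon within the adduct of an allylborane with an imine, over a ring of six, giving an aminoborane. The reactant is a single molecule with two formal charges, a negative one on B6 and a positive one on N5, and a bond joins those two atoms. B6 holds two fluorine atoms as well as the allyl carbon C2, and N5 holds a methyl group as well as its double bond to the methylene carbon C4. The allyl unit runs from the methylene carbon C2 to C1, which bears a phenyl ring with fluorine at both meta positions, and ends at C7, the methylene end of the C7-C1 double bond. The product is also a single molecule, with no formal charge on any atom: a neutral aminoborane whose carbon chain leads from N5 through C4 and C7 to C1, with C2 as the methylene end of its alkene. One bond is new on the product side: C7-C4 forms, joining the methylene end of the alkene to the imine carbon. One bond is gone: C2-B6 breaks. In the same step N5-C4 drops to a single bond, C7-C1 drops to a single bond, and C1-C2 rises to a double bond.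

The geometries, the harmonic frequencies and the energies all come from one level, B3LYP-D3(BJ)/def2-SVP in the gas phase; the two reaction energies told here are taken between the reactant and the product, each at its lowest located minimum, as the product side's energy less the reactant side's; the class is one in which one molecule becomes another; free energies are for ideal gases at 298.15 K, each species at 1 atm; the entropy term of a correction is minus that temperature times the change of entropy, so a loss of entropy gives it a plus sign. The electronic reaction energy of this step, -24.6 kcal/mol, becomes -22.3 kcal/mol in free energy: the correction amounts to +2.3 kcal/mol. By itself the entropy term is +0.6 kcal/mol: no molecule is gained or lost, so almost none of the free motion becomes vibration, or vibration free motion; beside the entropy term stands +1.7 kcal/mol of zero-point energy and thermal enthalpy. Leaving the class aside and counting all 17,607 computed steps in which one molecule becomes another, none larger than 26 non-hydrogen atoms, the median correction is +0.1 kcal/mol, four in five from -1.6 kcal/mol to +3.1 kcal/mol; a step of an unknown class can go by the rule by the count of molecules: its electronic reaction energy alone, with a margin of 3.0 kcal/mol. The 192 steps counted for this class have their median correction at +1.5 kcal/mol, and four in five of the corrections lie between +0.5 kcal/mol and +2.6 kcal/mol; this step's own correction lies inside that range. Knowing the class sharpens the estimate: add 1.5 kcal/mol to the electronic reaction energy of a further step to reach the one in free energy, margin 1.1 kcal/mol, and at least four in five of the counted corrections lie that near the median; such a margin covers the correction alone and says nothing of how accurate either reaction energy is; this class's margin exceeds half of its median correction (1.1 kcal/mol against 1.5 kcal/mol): four in five counted steps are corrected the same way, by anything from +0.5 kcal/mol to +2.6 kcal/mol, so the class's rule gives the sign rather than the amount. Worked on this step, the rule by the count of molecules keeps -24.6 kcal/mol; the calculation has -22.3 kcal/mol; the two lie 2.3 kcal/mol apart, inside the count's margin of 3.0 kcal/mol. The class's rule yields -24.6 kcal/mol plus 1.5 kcal/mol, that is -23.1 kcal/mol, and leaves 0.8 kcal/mol to the computed -22.3 kcal/mol: inside the class's margin of 1.1 kcal/mol; of the two the class's rule lands nearer.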